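`[Rh+2:5]<-1<-2<-3<-4(<-[cH]5[cH]1[cH]2[cH]4[cH-]35)(<-[n:1]1c(-c2scc[cH:6]2)cc2cc(ccc2c1NCc1ccccc1)C)[O:4]C(C(C)(C)C)=[O:2]`

The cyclopentadienyl ring, N1 of the isoquinoline and O4 of the carboxylate sit on Rh5 on both sides of the step, and the benzylamino arm and the methyl on the benzene ring ride along unchanged. Here is the step, start and end together: `[Rh+2:5]<-1<-2<-3<-4(<-[cH]5[cH]1[cH]2[cH]4[cH-]35)(<-[n:1]1c(-c2scc[cH:6]2)cc2cc(ccc2c1NCc1ccccc1)C)[O:4]C(C(C)(C)C)=[O:2]>>[Rh+2:5]<-1<-2<-3<-45(<-[n:1]6c(c7ccc(C)cc7cc6-c6scc[c:6]56)NCc5ccccc5)(<-[cH]5[cH]1[cH]2[cH]3[cH-]54)<-[O:4]=C(C(C)(C)C)[OH:2]`. The change drawn is a metalation of an aromatic carbon by rhodium, with the proton passed to a bound carboxylate. At the start Rh5 bears cyclopentadienyl and pivalate, and though it is not drawn, at the start C6 is in contact with Rh5. Read it from the thiophene: C6 carries H6, its neighbouring carbon joins the isoquinoline at the position next to N1, and O2, the free oxygen of the pivalate, is the atom that takes H6. By the drawing, Rh5-C6 and H6-O2 form, and C6-H6 breaks. After the step, Rh5, N1, the carbons between them and C6 complete a new ring, and pivalic acid stays on the metal through O4. The system bears a single positive charge in all, and no counterion was included. The start is the form with one carboxylate arm free, and the cost of reaching it from the chelate is left out. Behind both energies and geometries stands OrbMol v2, a neural network potential.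

The forecaster saw the kind of step, the drawing and a short note on the start, and no number. It took the metal for an electrophilic, open rhodium centre under a small unsubstituted ring. N1 anchored the substrate and held C6 by the metal, so it judged that little reorganisation was needed beyond turning the thiophene towards the plane of the isoquinoline and swinging O2 towards H6. The pivalate seemed a fairly strong base with O2 well placed, and the electron-rich thiophene donated readily to the cationic metal, although this ring position was less acidic than the one next to sulfur, and together these pointed to a modest barrier from an already-bound minimum. The product gained a strong metal-aryl bond, but the forecaster reasoned that neutral pivalic acid on O4 was a weaker donor than the carboxylate and that the fused chelate carried some ring strain, which left a slightly downhill step. At the transition state it pictured the bond from Rh5 to C6 as nearly formed, and C6-H6 as substantially stretched, with the proton roughly midway but still nearer carbon.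

The geometry comes first, atom by atom. Rh5-C6 passes from 2.49 Å before the step to 2.17 Å at the saddle and to 2.01 Å after the step, and for Rh5-C6 at the saddle point the guess, 2.17 Å, equals what was computed. C6-H6 is 1.08 Å before the step and 1.27 Å at the saddle, and the forecast of 1.36 Å for C6-H6 at the transition state was 0.09 Å too long. H6-O2 is 1.36 Å in the transition structure and 0.98 Å after the step. At the transition state the angle C6-H6-O2 comes to 176°, and the angle O4-Rh5-C6 is 93° in the transition structure. The atoms held on the metal have their own readings. Before the step Rh5-O4 is 2.04 Å, at the saddle point 2.09 Å, after the step 2.15 Å. Rh5-N1 stands at 2.14 Å in the transition state, against 2.09 Å before the step and 2.14 Å after the step.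

Now the energies. OrbMol v2 was fitted to ωB97M-V/def2-TZVPD, and a small network trained at this level on similar steps corrected the electronic energies. Electronic energies contain no zero-point energy, while a hydrogen moves in this step. Numbers mean gas-phase electronic energy, counted from the first minimum. The path climbs to a saddle point 8.7 kcal/mol above the start. A single starting conformer underlies the barrier. For the barrier the guess stood at 13.0 kcal/mol, 4.3 kcal/mol too high. The end lies 12.0 kcal/mol below the start. The profile also gives a barrier that comes to 20.7 kcal/mol for the way back. The guess of -3.0 kcal/mol for the end minus the start lay 9.0 kcal/mol too high. The remaining steps of the cycle were not computed.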